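How high is the barrier of the step `COC(=O)C[N+:9](=[CH2:8])[O-:5].C1C[CH:2]=[CH:3]O1>>COC(=O)C[N:9]1[CH2:8][C@H:2]2CCO[C@H:3]2[O:5]1` at each level used on one set of geometries, and how far does each value stand from the level of those geometries?

C8-C2 and O5-C3 have to form. No bond has to break outright: C8-N9 drops to a single bond, and C2-C3 drops to a single bond. The step drawn here, read from left to right, is a 1,3-dipolar cycloaddition of a nitrone to an alkene. In the dipole, N9 carries the methylene carbon C8, the oxygen O5 and a side chain that ends in the ester group. In the alkene's ring, C3 carries the ring oxygen. The product gains a ring of five atoms, N9, C8, C2, C3 and O5, which shares C2-C3 with the alkene's ring.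

In the calculation, the saddle point and the minima on both sides were optimised at B3LYP-D3(BJ)/def2-SVP in the gas phase. At the saddle point the reacting atoms form a ring of five atoms, and the arrangement is endo: the rest of the alkene's ring points to the side of N9. Every other level is a single point on those geometries. What does each one assign to this saddle point?

Energies need a convention: unless something else is named, an energy here is an electronic energy at B3LYP-D3(BJ)/def2-SVP in the gas phase and a barrier is counted from the separated molecules. The series opens with a 6.4 kcal/mol barrier in electronic energy above the separated molecules at B3LYP-D3(BJ)/def2-SVP in the gas phase. The first single point brings a 13.3 kcal/mol barrier in electronic energy above the separated molecules at B3LYP/6-31G(d)//B3LYP-D3(BJ)/def2-SVP in the gas phase. The second, on that same basis set, brings a 6.0 kcal/mol barrier in electronic energy above the separated molecules at B3LYP-D3(BJ)/6-31G(d)//B3LYP-D3(BJ)/def2-SVP in the gas phase. With the functional of the geometry again, the calculation arrives at an 11.4 kcal/mol barrier in electronic energy above the separated molecules at B3LYP-D3(BJ)/def2-TZVP//B3LYP-D3(BJ)/def2-SVP in the gas phase. A different functional then yields a 12.8 kcal/mol barrier in electronic energy above the separated molecules at M06-2X/6-311+G(d,p)//B3LYP-D3(BJ)/def2-SVP in the gas phase. The series closes with a 9.3 kcal/mol barrier in electronic energy above the separated molecules at ωB97X-D/def2-SVP//B3LYP-D3(BJ)/def2-SVP in the gas phase.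

Now the reaction energies, in the same sequence of levels. The series opens with a reaction energy of -41.2 kcal/mol in electronic energy between the separate, relaxed molecules of the two sides at B3LYP-D3(BJ)/def2-SVP in the gas phase. Next stands a reaction energy of -33.9 kcal/mol in electronic energy between the separate, relaxed molecules of the two sides at B3LYP/6-31G(d)//B3LYP-D3(BJ)/def2-SVP in the gas phase. Then comes a reaction energy of -42.8 kcal/mol in electronic energy between the separate, relaxed molecules of the two sides at B3LYP-D3(BJ)/6-31G(d)//B3LYP-D3(BJ)/def2-SVP in the gas phase. The following entry is a reaction energy of -31.7 kcal/mol in electronic energy between the separate, relaxed molecules of the two sides at B3LYP-D3(BJ)/def2-TZVP//B3LYP-D3(BJ)/def2-SVP in the gas phase. After it stands a reaction energy of -43.4 kcal/mol in electronic energy between the separate, relaxed molecules of the two sides at M06-2X/6-311+G(d,p)//B3LYP-D3(BJ)/def2-SVP in the gas phase. The series closes with a reaction energy of -47.2 kcal/mol in electronic energy between the separate, relaxed molecules of the two sides at ωB97X-D/def2-SVP//B3LYP-D3(BJ)/def2-SVP in the gas phase.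

How far does each barrier lie from the value at the geometry's own level? Set against B3LYP-D3(BJ)/def2-SVP, B3LYP/6-31G(d)//B3LYP-D3(BJ)/def2-SVP raises the barrier, counted from the separated molecules, by 6.9 kcal/mol; both barriers are in electronic energy in the gas phase. Next, set against B3LYP-D3(BJ)/def2-SVP, B3LYP-D3(BJ)/6-31G(d)//B3LYP-D3(BJ)/def2-SVP moves the barrier, counted from the separated molecules, by 0.4 kcal/mol: the two values count as about the same; both barriers are in electronic energy in the gas phase. Then, set against B3LYP-D3(BJ)/def2-SVP, B3LYP-D3(BJ)/def2-TZVP//B3LYP-D3(BJ)/def2-SVP raises the barrier, counted from the separated molecules, by 5.0 kcal/mol; both barriers are in electronic energy in the gas phase. For the following single point, set against B3LYP-D3(BJ)/def2-SVP, M06-2X/6-311+G(d,p)//B3LYP-D3(BJ)/def2-SVP raises the barrier, counted from the separated molecules, by 6.4 kcal/mol; both barriers are in electronic energy in the gas phase. Finally, set against B3LYP-D3(BJ)/def2-SVP, ωB97X-D/def2-SVP//B3LYP-D3(BJ)/def2-SVP raises the barrier, counted from the separated molecules, by 2.9 kcal/mol; both barriers are in electronic energy in the gas phase.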